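The diene `COC/[CH:3]=[CH:5]/[CH:8]=[CH:4]/C` has two reacting ends. C3 carries a methoxymethyl group and C4 carries a methyl group, with C5 and C8 between them. The alkyne `C[C:9]#[C:1]C#N` has a methyl group on C9 and a cyano group on C1.

Which alkyne carbon meets which end of the diene? Two bonds form on each path, and two pairings are open. Path 2 joins C4 to C1 and C3 to C9, as drawn in `COC/[CH:3]=[CH:5]/[CH:8]=[CH:4]/C.C[C:9]#[C:1]C#N>>COC[C@@H:3]1[CH:5]=[CH:8][C@H:4](C)[C:1](C#N)=[C:9]1C`. Path 1 joins C4 to C9 and C3 to C1, as drawn in `COC/[CH:3]=[CH:5]/[CH:8]=[CH:4]/C.C[C:9]#[C:1]C#N>>COC[C@H:3]1[CH:5]=[CH:8][C@@H:4](C)[C:9](C)=[C:1]1C#N`. On both paths C8-C5 rises to a double bond, while C4-C8 and C5-C3 each drop to a single bond and C9-C1 drops from a triple to a double bond. Each product holds a ring of six carbons. In `COC[C@@H:3]1[CH:5]=[CH:8][C@H:4](C)[C:1](C#N)=[C:9]1C`, the cyano-bearing C1 stands next to the methyl-bearing C4. In `COC[C@H:3]1[CH:5]=[CH:8][C@@H:4](C)[C:9](C)=[C:1]1C#N`, the cyano-bearing C1 stands next to C3 with its methoxymethyl group.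

Which pairing should carry the lower barrier? The forecaster reasoned that both end groups of the diene would be weak donors. It reasoned that the oxygen of the methoxymethyl group would pull density back and leave the methyl-bearing C4 as the slightly better donor. It reasoned that the large frontier coefficient of the diene should then sit at C3. The forecaster argued that the cyano group would make C9 the more electrophilic carbon of the alkyne. It reasoned that path 1 would be the mismatched combination. The forecaster expected that matching C3 with C9 on path 2 would give the lower barrier.

What follows is electronic energy at ωB97M-V/def2-TZVP on geometries from B3LYP-D3(BJ)/def2-SVP in the gas phase, with each barrier counted from the separated molecules, wherever nothing else is named. The blind forecast that path 2 would have the lower barrier does not hold: the barrier in electronic energy above the separated molecules at ωB97M-V/def2-TZVP//B3LYP-D3(BJ)/def2-SVP in the gas phase on path 2, 23.6 kcal/mol, and that on path 1, 24.2 kcal/mol, are about the same.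

How do the two barriers stand as a pair? The barrier in electronic energy above the separated molecules at ωB97M-V/def2-TZVP//B3LYP-D3(BJ)/def2-SVP in the gas phase of path 1 and that of path 2 lie 0.6 kcal/mol apart, which counts as about the same. Path 2 and path 1 lie too close to name a winner.

What do the two transition states look like? On both paths the reacting atoms form a ring of six atoms. Bond orders are Wiberg bond orders in the IAO basis and charges are IAO charges, at B3LYP-D3(BJ)/def2-SVP. C4-C1 has made 22% of its change in bond order at the transition state of path 2, and C3-C9 has made 38% of its change in bond order. At the transition state of path 2, C4-C1 is less advanced than C3-C9. Turning to the other pairing, C4-C9 has made 36% of its change in bond order at the transition state of path 1, and C3-C1 has made 22% of its change in bond order. The transition state is early in both paths.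

Where do the two transition states differ in charge? The methyl-bearing end of the diene comes first: the charge on C4 at the transition state of path 1, -0.10 e, is more negative than that at the transition state of path 2, -0.07 e. At the end with the methoxymethyl group, the charge on C3 at the transition state of path 1, -0.09 e, is more positive than that at the transition state of path 2, -0.12 e. The alkyne carbons on path 2 are C1 with a charge of -0.13 e at the transition state of path 2 and C9 with a charge of 0.03 e. Their partners on path 1 are C1 with a charge of -0.13 e at the transition state of path 1 and C9 with a charge of 0.02 e.

What of the two products, measured from the starting molecules? The reaction energy in electronic energy between the separate, relaxed molecules of the two sides at ωB97M-V/def2-TZVP//B3LYP-D3(BJ)/def2-SVP in the gas phase on path 2, -62.1 kcal/mol, and that on path 1, -62.8 kcal/mol, are about the same.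

A second pair of barriers remains. The barrier in electronic energy above the separated molecules at B3LYP-D3(BJ)/def2-SVP in the gas phase on path 1, 18.0 kcal/mol, is higher than that on path 2, 16.1 kcal/mol.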